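Which groups sit on or next to the reacting atoms of `C=C/[CH:7]=[N+:2](/C)[O-:6].N#CC[CH:5]=[CH2:1]>>C=C[C@@H:7]1[N:2](C)[O:6][CH2:1][C@@H:5]1CC#N`?

The step drawn here, read from left to right, is a 1,3-dipolar cycloaddition of a nitrone to an alkene.

The nitrone `C=C/[CH:7]=[N+:2](/C)[O-:6]` holds three reacting atoms in a row: C7, N2 and O6. C7 bears one hydrogen and a vinyl group, and a double bond joins it to N2. N2 bears a methyl group and the formal positive charge. O6 bears the formal negative charge and is a terminal atom of the molecule.

And the partner? The alkene `N#CC[CH:5]=[CH2:1]` has a double bond between C1 and C5. C1 is a bare methylene end. C5 bears one hydrogen and a cyanomethyl group, which places a methylene carbon between C5 and the cyano group.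

Which bonds are new? Two bonds form: C7-C5 and O6-C1. C7 of the nitrone joins the substituted carbon of the alkene, and O6 joins its methylene end.

Which drawn double bonds become single? C7-N2 drops to a single bond, and C5-C1 drops to a single bond.

What does the product `C=C[C@H:7]1[C@@H:5](CC#N)[CH2:1][O:6][N:2]1C` hold that the reactants lack? It has a saturated five-membered ring of C7, N2, O6, C1 and C5, and it carries no formal charges. C7 and C5 are now stereocentres of that ring, with the vinyl group on C7 and the cyanomethyl group on C5.

What shape has the transition state? The reacting atoms form a ring of five atoms at the saddle point, and its shape is exo.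

The geometries come from B3LYP-D3(BJ)/def2-SVP; the barriers, electronic energies in the gas phase, count from the separated molecules. +5.4 kcal/mol: by so much this step's barrier moves from B3LYP-D3(BJ)/def2-SVP, 10.8 kcal/mol, to B3LYP-D3(BJ)/def2-TZVP, 16.2 kcal/mol. Eight of ten of the 299 steps of its class computed alike show a move between +4.3 kcal/mol and +6.6 kcal/mol, with a median of +5.5 kcal/mol: this step lies inside that span. For a next step of this class computed alike: add the class's median to the barrier at B3LYP-D3(BJ)/def2-SVP and allow for 1.2 kcal/mol: so near the sum came to the barrier at B3LYP-D3(BJ)/def2-TZVP in eight of ten or more of these steps. Held against this step: the sum, 16.3 kcal/mol, lies 0.1 kcal/mol from the barrier at B3LYP-D3(BJ)/def2-TZVP, 16.2 kcal/mol: inside the allowance.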